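`C=CC[N:1]=[N+:5]=[N-:8].C[C:6](CO)=[CH2:3]`

An allyl group sits on N1, and two groups, a methyl and a hydroxymethyl, sit on C6 in the step `C=CC[N:1]=[N+:5]=[N-:8].C[C:6](CO)=[CH2:3]>>C=CC[N:1]1[N:5]=[N:8][C@@:6](C)(CO)[CH2:3]1`. N8 is the free end of the azide, and C3 is a methylene end that carries neither of those groups. Reading across the arrow, N1-C3 forms and N8-C6 forms, and a five-membered ring closes in the product. N1-N5 drops to a single bond, and C3-C6 drops to a single bond. The double bond of the allyl group is drawn on both sides of the arrow, and so is the hydroxymethyl group.

The step drawn here, read from left to right, is a 1,3-dipolar cycloaddition of an azide to an alkene.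

The saddle point and the minima on both sides were optimised at B3LYP-D3(BJ)/def2-SVP, and every other level in this discussion is a single point on those geometries. What follows concerns this one saddle point and nothing beyond it. What does a change of level do to the barrier of this step? How high is that barrier at each level? And what reaction energy does each level give for the step as drawn? For all of this, unless the sentence names something else, read every energy as electronic energy at B3LYP-D3(BJ)/def2-SVP in the gas phase and every barrier as measured from the separated molecules.

The shifts come before the barriers themselves. With the basis set of the geometry's own level kept, from B3LYP-D3(BJ)/def2-SVP to PBE0-D3(BJ)/def2-SVP//B3LYP-D3(BJ)/def2-SVP the barrier, counted from the separated molecules, moves by 0.0 kcal/mol: the two values count as about the same; both barriers are in electronic energy in the gas phase. Turning to a level with another basis set in its name, from B3LYP-D3(BJ)/def2-SVP to ωB97M-V/def2-TZVP//B3LYP-D3(BJ)/def2-SVP the barrier, counted from the separated molecules, rises by 8.3 kcal/mol; both barriers are in electronic energy in the gas phase. The two remaining levels share one basis set in their names. For the first of them, from B3LYP-D3(BJ)/def2-SVP to M06-2X/6-311+G(d,p)//B3LYP-D3(BJ)/def2-SVP the barrier, counted from the separated molecules, rises by 6.9 kcal/mol; both barriers are in electronic energy in the gas phase. For the second, from B3LYP-D3(BJ)/def2-SVP to ωB97X-D/6-311+G(d,p)//B3LYP-D3(BJ)/def2-SVP the barrier, counted from the separated molecules, rises by 7.1 kcal/mol; both barriers are in electronic energy in the gas phase.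

Now the barriers, in that order of levels, starting from the geometry's own. The step starts with an 11.5 kcal/mol barrier in electronic energy above the separated molecules at B3LYP-D3(BJ)/def2-SVP in the gas phase. Beside it stands an 11.5 kcal/mol barrier in electronic energy above the separated molecules at PBE0-D3(BJ)/def2-SVP//B3LYP-D3(BJ)/def2-SVP in the gas phase. Next comes a 19.8 kcal/mol barrier in electronic energy above the separated molecules at ωB97M-V/def2-TZVP//B3LYP-D3(BJ)/def2-SVP in the gas phase. The calculation then has an 18.4 kcal/mol barrier in electronic energy above the separated molecules at M06-2X/6-311+G(d,p)//B3LYP-D3(BJ)/def2-SVP in the gas phase. The list of barriers closes with an 18.6 kcal/mol barrier in electronic energy above the separated molecules at ωB97X-D/6-311+G(d,p)//B3LYP-D3(BJ)/def2-SVP in the gas phase.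

The two ends of the step remain: the azide and the alkene on one side, the ring on the other. For this pair of sides, the geometry's own level yields a -34.4 kcal/mol reaction energy in electronic energy between the separate, relaxed molecules of the two sides at B3LYP-D3(BJ)/def2-SVP in the gas phase. Beside it stands a -42.1 kcal/mol reaction energy in electronic energy between the separate, relaxed molecules of the two sides at PBE0-D3(BJ)/def2-SVP//B3LYP-D3(BJ)/def2-SVP in the gas phase. Next comes a -34.9 kcal/mol reaction energy in electronic energy between the separate, relaxed molecules of the two sides at ωB97M-V/def2-TZVP//B3LYP-D3(BJ)/def2-SVP in the gas phase. The calculation then has a -36.1 kcal/mol reaction energy in electronic energy between the separate, relaxed molecules of the two sides at M06-2X/6-311+G(d,p)//B3LYP-D3(BJ)/def2-SVP in the gas phase. The series closes with a -36.0 kcal/mol reaction energy in electronic energy between the separate, relaxed molecules of the two sides at ωB97X-D/6-311+G(d,p)//B3LYP-D3(BJ)/def2-SVP in the gas phase.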